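`C[Se@@:1]([CH2:9][C:8](c1ccc(Br)cc1)=[CH2:2])=[O:5]`

Let us start with what stands on the board. Selenium, Se1, carries a methyl group, the oxygen O5 and the methylene carbon C9. C9 is joined to C8, and C8 bears a para-bromophenyl ring and a terminal methylene carbon, C2, drawn double to C8. Here is the step as drawn: `C[Se@@:1]([CH2:9][C:8](c1ccc(Br)cc1)=[CH2:2])=[O:5]>>C[Se:1][O:5][CH2:2][C:8](c1ccc(Br)cc1)=[CH2:9]`. The step drawn here, read from left to right, is a [2,3]-sigmatropic rearrangement of an allylic sulfoxide or selenoxide (the Mislow-Evans type).

Reading from left to right, we see C2-O5 form and C9-Se1 break. C8-C9 rises to a double bond, C2-C8 drops to a single bond, and Se1-O5 drops to a single bond. The methyl group stays on selenium, and the ring stays on C8. At the transition state, the reacting atoms Se1, O5, C2, C8 and C9 form a ring of five atoms.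

So what do we mean by the barrier of this one saddle point? How high is it? Does the number on the board move when we go from electronic energy to free energy? How far does it move when we keep the geometries and change the level? And what does a continuum solvent do to it?

We begin with one number. Here the level is ωB97M-V/def2-TZVP//B3LYP-D3(BJ)/def2-SVP in the gas phase, energies are told in electronic energy and a barrier is measured from the reactant at its lowest located minimum, save where something else is named. For this step the calculation finds a barrier of 17.7 kcal/mol in electronic energy above the reactant at its lowest located minimum at ωB97M-V/def2-TZVP//B3LYP-D3(BJ)/def2-SVP in the gas phase.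

Now we go through the kinds of energy, one at a time. Zero-point energy is the vibrational energy that a molecule keeps in its lowest vibrational state. With that term the saddle point stands at a barrier of 17.2 kcal/mol in electronic energy with zero-point energy above the reactant at its lowest located minimum at ωB97M-V/def2-TZVP//B3LYP-D3(BJ)/def2-SVP in the gas phase. Next on the board is a barrier of 16.9 kcal/mol in enthalpy above the reactant at its lowest located minimum at ωB97M-V/def2-TZVP//B3LYP-D3(BJ)/def2-SVP in the gas phase. Then we write a barrier of 17.9 kcal/mol in free energy (harmonic, 1 atm) above the reactant at its lowest located minimum at ωB97M-V/def2-TZVP//B3LYP-D3(BJ)/def2-SVP in the gas phase. The low modes get their own treatment, and we note a barrier of 17.7 kcal/mol in free energy (low modes after Grimme, 1 atm) above the reactant at its lowest located minimum at ωB97M-V/def2-TZVP//B3LYP-D3(BJ)/def2-SVP in the gas phase. The standard state is the last thing to vary here, and we put a barrier of 17.9 kcal/mol in free energy (harmonic, 1 M) above the reactant at its lowest located minimum at ωB97M-V/def2-TZVP//B3LYP-D3(BJ)/def2-SVP in the gas phase beside a barrier of 17.7 kcal/mol in free energy (low modes after Grimme, 1 M) above the reactant at its lowest located minimum at ωB97M-V/def2-TZVP//B3LYP-D3(BJ)/def2-SVP in the gas phase.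

Now we hold the geometries still and change the level alone. The barrier in electronic energy above the reactant at its lowest located minimum in the gas phase, always with the saddle point and the minima on both sides as optimised at B3LYP-D3(BJ)/def2-SVP, comes to 10.8 kcal/mol at B3LYP-D3(BJ)/def2-SVP, 17.5 kcal/mol at M06-2X/def2-TZVP, 16.8 kcal/mol at ωB97X-D/def2-SVP and 17.7 kcal/mol at ωB97M-V/def2-TZVP. We take the shifts in turn. Set against B3LYP-D3(BJ)/def2-SVP, M06-2X/def2-TZVP//B3LYP-D3(BJ)/def2-SVP raises the barrier, counted from the reactant at its lowest located minimum, by 6.7 kcal/mol; both barriers are in electronic energy in the gas phase. Likewise, set against B3LYP-D3(BJ)/def2-SVP, ωB97X-D/def2-SVP//B3LYP-D3(BJ)/def2-SVP raises the barrier, counted from the reactant at its lowest located minimum, by 6.0 kcal/mol; both barriers are in electronic energy in the gas phase.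

Last on the board come the continuum media, three entries in all. Going from the gas phase to a conductor-like polarizable continuum model of acetonitrile at B3LYP-D3(BJ)/def2-SVP, in electronic energy, raises the barrier, counted from the reactant at its lowest located minimum, by 2.0 kcal/mol. Alongside it, going from the gas phase to the SMD (solvation model based on density) continuum model of acetonitrile at B3LYP-D3(BJ)/def2-SVP, in electronic energy, raises the barrier, counted from the reactant at its lowest located minimum, by 1.9 kcal/mol. For the third entry, going from the gas phase to the SMD (solvation model based on density) continuum model of toluene at B3LYP-D3(BJ)/def2-SVP, in electronic energy, moves the barrier, counted from the reactant at its lowest located minimum, by 0.8 kcal/mol: the two values count as about the same.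

Where does the step lead? The step ends with a reaction energy of -19.5 kcal/mol in electronic energy between the minima at the two ends of the path at B3LYP-D3(BJ)/def2-SVP in the gas phase. We also write down a reaction energy of -15.1 kcal/mol in electronic energy between the minima at the two ends of the path at ωB97M-V/def2-TZVP//B3LYP-D3(BJ)/def2-SVP in the gas phase.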